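In the step `c1cc(-c2ccoc2)[c:7]([N:4]=[N+:8]=[N-:1])[n:3]c1>>c1cc(-c2ccoc2)[c:7]2[n:4][n:8][n:1][n:3]2c1`, one bond has to be made, N3-N1, and no bond has to be broken. The reactant `[N-:1]=[N+:8]=[N:4][c:7]1[n:3]cccc1-c1ccoc1` is a pyridine ring with substituents on two neighbouring carbons: the azide group stands on C7, and a furan ring stands on the carbon at the far side of C7 from the ring nitrogen N3. The azide chain runs from C7 through N4 and N8 to the terminal N1, with a formal positive charge on N8 and a formal negative charge on N1. As drawn, N3 has two neighbours, both of them in the pyridine ring, and N1 has only N8.

Counted along the chain, N1 is the third nitrogen from C7, and N3 is bonded directly to C7 on the other side, so joining these two ends closes a ring of five atoms: C7, N4, N8, N1 and N3. The product `c1cc(-c2ccoc2)[c:7]2[n:4][n:8][n:1][n:3]2c1` carries this new ring fused to the six-membered ring through C7 and N3. In it N1 has two neighbours, N8 and N3, and N3 has three. As drawn, the product bears no formal charges, and C7-N4 gains double-bond character. No atom leaves and none is added, so reactant and product are isomers. No hydrogen changes its place, and the furan ring takes no part in the bonds that change.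

How high is the saddle point between the open azide and the closed ring?

Energies are electronic, at B3LYP-D3(BJ)/def2-SVP; the barrier is counted from the minimum at the reactant end of the path; each number in a solvent rests on single points at the gas-phase geometries and is set against the gas phase; 0.5 kcal/mol or less counts as about the same. For this ring closure the calculation finds a barrier of 18.4 kcal/mol in the gas phase. In the conductor-like model acetonitrile lowers the barrier by 0.4 kcal/mol and toluene lowers it by 0.2 kcal/mol: both count as about the same as in the gas phase. In SMD acetonitrile lowers the barrier by 1.1 kcal/mol and toluene lowers it by 0.8 kcal/mol. For acetonitrile SMD leaves the barrier 0.7 kcal/mol below the conductor-like model's, the larger of the two gaps between the models. By charge is meant the IAO charge. The labelled atoms are the ring nitrogen N3, the ring carbon C7 and the three azide nitrogens N4, N8 and N1; at them N3-N1 forms, while C7-N4 and N8-N1 change in bond order. Signs aside, the labelled atoms bear 0.34 e less charge at the transition state than at the reactant end of the path. Of every 100 steps computed alike whose labelled atoms bear over 0.10 e less charge, signs aside, at the transition state, acetonitrile in the conductor-like model lowers the barrier in 31, leaves it about the same in 36 and raises it in 33: this step is one of the 36 with about the same barrier; in SMD acetonitrile lowers this step's barrier.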